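I start with what is drawn. The diene is `c1ccc(S[C:2]([CH:1]=[CH2:7])=[CH2:8])cc1`. A phenylthio group sits on C2, the inner carbon joined to both C1 and C8. C8 is a methylene end on C2, and C7 is a methylene end on C1. The aldehyde is `FC[CH:5]=[O:9]`. Its carbonyl carbon C5 bears a fluoromethyl group, and O9 is the carbonyl oxygen.

Two diene ends, two aldehyde atoms, two ways to pair them. That is the fork. One way is `c1ccc(S[C:2]([CH:1]=[CH2:7])=[CH2:8])cc1.FC[CH:5]=[O:9]>>FC[C@@H:5]1[CH2:8][C:2](Sc2ccccc2)=[CH:1][CH2:7][O:9]1`. Here C8-C5 forms and C7-O9 forms. This pairing goes by the name meta. The other way is `c1ccc(S[C:2]([CH:1]=[CH2:7])=[CH2:8])cc1.FC[CH:5]=[O:9]>>FC[C@H:5]1[CH2:7][CH:1]=[C:2](Sc2ccccc2)[CH2:8][O:9]1`. Here C7-C5 forms and C8-O9 forms. That is para. Either way the product is a six-membered ring holding O9. On the meta side, C2-C1 rises to a double bond, C8-C2 and C1-C7 drop to single bonds, and C5-O9 drops to a single bond. Each pairing also comes as endo and as exo. The bonds stay the same, and only the geometry of approach differs. That gives me four paths: exo meta, exo para, endo para, endo meta.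

What would one expect from the structures alone? The forecaster reasoned that the sulfur on C2 would push electron density toward C8. It reasoned that C8 would be the most nucleophilic position of the diene. The forecaster expected C5 to be electron poor and O9 electron rich. It argued that the fluoromethyl group would make C5 still more electrophilic. The forecaster judged that C8 reaching toward C5, with O9 closing onto C7, would be the matched approach. The para paths should mismatch that polarization, and this should raise both of their barriers above both meta ones. The forecaster thought that an electrostatic contact between the carbon-fluorine bond and the diene framework should slightly favour endo over exo. The forecaster expected that the barriers would rise in the order endo meta, exo meta, endo para, exo para.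

Here the level is ωB97M-V/def2-TZVP//B3LYP-D3(BJ)/def2-SVP in the gas phase, energies are told in electronic energy and a barrier is measured from the separated molecules, save where something else is named. The blind forecast that the barriers would rise in the order the endo meta path, the exo meta path, the endo para path and the exo para path holds as far as the calculation tells them apart: in rising order of the barrier in electronic energy above the separated molecules at ωB97M-V/def2-TZVP//B3LYP-D3(BJ)/def2-SVP in the gas phase: the endo meta path, 17.8 kcal/mol; the exo meta path, 20.3 kcal/mol; the endo para path, 21.9 kcal/mol, and the exo para path, 21.9 kcal/mol, about the same.

Now I follow each path to its saddle point. On all four, the reacting atoms form a ring of six atoms. The bond orders are of Wiberg's kind, in the IAO basis and the charges are IAO charges, at B3LYP-D3(BJ)/def2-SVP.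

I take the meta pair now. I read lengths of 1.93 Å for C8-C5 and 2.20 Å for C7-O9 at the transition state of the exo meta path. At the transition state of the exo meta path, C8-C5 is further along than C7-O9. Then I read lengths of 1.97 Å for C8-C5 and 2.16 Å for C7-O9 at the transition state of the endo meta path. C8-C5 is further along than C7-O9 at the transition state of the endo meta path.

Then the para pair. Here I find lengths of 2.03 Å for C7-C5 and 2.05 Å for C8-O9 at the transition state of the endo para path. Beside them stand lengths of 2.04 Å for C7-C5 and 2.05 Å for C8-O9 at the transition state of the exo para path. One statement covers the position of the saddle point: the transition state is central in all four paths.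

Now the two meta paths head to head. The endo meta path is favoured over the exo meta path, of the paths computed. In numbers, the barrier in electronic energy above the separated molecules at ωB97M-V/def2-TZVP//B3LYP-D3(BJ)/def2-SVP in the gas phase of the exo meta path lies 2.5 kcal/mol above that of the endo meta path. Across the fork, the barrier in electronic energy above the separated molecules at ωB97M-V/def2-TZVP//B3LYP-D3(BJ)/def2-SVP in the gas phase of the endo meta path lies 4.1 kcal/mol below that of the endo para path.

I check the products as well. In rising order of the reaction energy in electronic energy between the separate, relaxed molecules of the two sides at ωB97M-V/def2-TZVP//B3LYP-D3(BJ)/def2-SVP in the gas phase: the endo meta path, -31.7 kcal/mol, and the exo meta path, -31.7 kcal/mol, and the endo para path, -30.9 kcal/mol, and the exo para path, -30.9 kcal/mol, about the same.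

A last look at the barriers. I note a 10.5 kcal/mol barrier in electronic energy above the separated molecules at B3LYP-D3(BJ)/def2-SVP in the gas phase on the endo meta path. Beside it stands a 13.5 kcal/mol barrier in electronic energy above the separated molecules at B3LYP-D3(BJ)/def2-SVP in the gas phase on the exo meta path. Then comes a 14.4 kcal/mol barrier in electronic energy above the separated molecules at B3LYP-D3(BJ)/def2-SVP in the gas phase on the endo para path. Then comes a 14.8 kcal/mol barrier in electronic energy above the separated molecules at B3LYP-D3(BJ)/def2-SVP in the gas phase on the exo para path.

Now I turn to the carbonyl oxygen. In rising order of the charge on O9 at the transition state: the exo meta path, -0.49 e, and the endo meta path, -0.48 e, about the same; the endo para path, -0.45 e, and the exo para path, -0.45 e, about the same. Does the charge on O9 at the transition state go along with the barrier?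

Among the four paths, in every pair that differs in both, the lower barrier in electronic energy above the separated molecules at ωB97M-V/def2-TZVP//B3LYP-D3(BJ)/def2-SVP in the gas phase goes with the more negative charge on O9 at the transition state; in one further pair the barrier differs though that charge does not.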